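Here is the step we take up today, class: `CCC(=O)[C:2]1=[N:9][C@H:4](C)[CH2:5]1>>CCC(=O)[C:2](/[N:9]=[CH:4]\C)=[CH2:5]`. Look at the left side. The reactant holds a ring of four atoms. C2 carries the propanoyl group, a ketone carbonyl with an ethyl group on it, and C2 is double-bonded to N9. C4 stands next to N9 and carries a methyl group and a hydrogen. C5 is a methylene that joins C4 back to C2.

What has to change? C5-C4 breaks, and the ring is gone. C5-C2 rises to a double bond, N9-C4 rises to a double bond, and C2-N9 drops to a single bond. On the right, C2 still carries the propanoyl group, and C5 is now a methylene end.

The step drawn here, read from left to right, is a four-electron ring opening of a 1-azetine.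

What is open, then? How high is the barrier of this step? And when somebody quotes you that barrier, which number do you hear, given that one saddle point can carry several?

You need a convention before you need a number: unless something else is named, an energy here is an electronic energy at ωB97M-V/def2-TZVP on geometries from B3LYP-D3(BJ)/def2-SVP in the gas phase, and a barrier is counted from the reactant at its lowest located minimum.

So how high is it? The calculation arrives at a barrier in electronic energy above the reactant at its lowest located minimum at ωB97M-V/def2-TZVP//B3LYP-D3(BJ)/def2-SVP in the gas phase that comes to 41.9 kcal/mol.

Now keep every structure where it stands and change only the way the energy is evaluated. What do you get? Here are the five values side by side: on the geometries optimised at B3LYP-D3(BJ)/def2-SVP, the saddle point's and those of the minima on both sides, the barrier in electronic energy above the reactant at its lowest located minimum in the gas phase comes to 38.4 kcal/mol at B3LYP-D3(BJ)/def2-SVP, 41.7 kcal/mol at M06-2X/def2-TZVP, 40.9 kcal/mol at PBE0-D3(BJ)/def2-TZVP, 44.1 kcal/mol at ωB97X-D/def2-SVP and 41.9 kcal/mol at ωB97M-V/def2-TZVP.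

Next, take the level that produced the geometries as your reference and compare each of the others with it. What does the first comparison give? In electronic energy in the gas phase, the change from B3LYP-D3(BJ)/def2-SVP to M06-2X/def2-TZVP//B3LYP-D3(BJ)/def2-SVP raises the barrier, counted from the reactant at its lowest located minimum, by 3.3 kcal/mol.

And the second? In electronic energy in the gas phase, the change from B3LYP-D3(BJ)/def2-SVP to PBE0-D3(BJ)/def2-TZVP//B3LYP-D3(BJ)/def2-SVP raises the barrier, counted from the reactant at its lowest located minimum, by 2.5 kcal/mol.

What about the third, on the smaller basis set named in the comparison? In electronic energy in the gas phase, the change from B3LYP-D3(BJ)/def2-SVP to ωB97X-D/def2-SVP//B3LYP-D3(BJ)/def2-SVP raises the barrier, counted from the reactant at its lowest located minimum, by 5.7 kcal/mol.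

Now go back to the geometry's own level and surround the molecule with a continuum. You have two media and two models, which makes four cases. What does the first medium do? Going from the gas phase to a conductor-like polarizable continuum model of acetonitrile at B3LYP-D3(BJ)/def2-SVP, in electronic energy, moves the barrier, counted from the reactant at its lowest located minimum, by 0.0 kcal/mol, which counts as about the same.

Its second model gives this: going from the gas phase to the SMD (solvation model based on density) continuum model of acetonitrile at B3LYP-D3(BJ)/def2-SVP, in electronic energy, moves the barrier, counted from the reactant at its lowest located minimum, by 0.9 kcal/mol, which counts as about the same.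

And the other medium? Going from the gas phase to a conductor-like polarizable continuum model of toluene at B3LYP-D3(BJ)/def2-SVP, in electronic energy, moves the barrier, counted from the reactant at its lowest located minimum, by 0.0 kcal/mol, which counts as about the same.

Its second model completes the four: going from the gas phase to the SMD (solvation model based on density) continuum model of toluene at B3LYP-D3(BJ)/def2-SVP, in electronic energy, moves the barrier, counted from the reactant at its lowest located minimum, by 0.8 kcal/mol, which counts as about the same.

Where does the step lead, finally?

The geometry's own level gives a reaction energy in electronic energy between the minima at the two ends of the path at B3LYP-D3(BJ)/def2-SVP in the gas phase that comes to -6.2 kcal/mol.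

The reference level gives a reaction energy in electronic energy between the minima at the two ends of the path at ωB97M-V/def2-TZVP//B3LYP-D3(BJ)/def2-SVP in the gas phase that comes to -1.3 kcal/mol.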